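`CN(C)C(=O)[CH2:1][C:6](C)(C)[Se@:5](C)=[O:8]`

Note to self, start at the reacting atoms. C1 is a methylene carbon carrying the dimethylamide group through its carbonyl carbon, and H1 is one of its two hydrogens. Next door stands C6, a quaternary carbon with two methyl groups and the selenium Se5 on it. Se5 carries a methyl group and the oxygen O8, and it is a stereocentre as drawn. Here is the step: `CN(C)C(=O)[CH2:1][C:6](C)(C)[Se@:5](C)=[O:8]>>CN(C)C(=O)[CH:1]=[C:6](C)C.C[Se:5][OH:8]`.

The step drawn here, read from left to right, is a selenoxide syn elimination.

The left side is one molecule, the amide with the selenoxide group on C6. The right side is two molecules. One is an unsaturated amide with an alkene between C1 and C6. The other is a small selenenic acid, with Se5 bonded to O8 and O8 bonded to the former H1.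

Now the bookkeeping. One bond is new on the product side: H1-O8. Two bonds are gone: H1-C1 and C6-Se5. C1-C6 rises to a double bond. Hydrogen H1 starts on carbon and ends on oxygen, and C1 is left with one hydrogen. The selenium-oxygen bond is drawn double on the left and single on the right. The split into two molecules comes at C6-Se5: C6 ends up in the alkene, Se5 in the selenenic acid.

Both reaction energies are taken between the separate, relaxed molecules of the two sides, the reactant side's energy being taken off the product side's; the geometries, the harmonic frequencies and the energies all come from one level, B3LYP-D3(BJ)/def2-SVP in the gas phase; in this class one molecule becomes two; free energies are for ideal gases at 298.15 K, each species at 1 atm. The electronic reaction energy of this step, 1.1 kcal/mol, becomes -14.1 kcal/mol in free energy: the correction amounts to -15.2 kcal/mol. -13.8 kcal/mol is the entropy term by itself: splitting one molecule into two trades vibration for translation and rotation; beside the entropy term stands -1.4 kcal/mol of zero-point energy and thermal enthalpy. Over 8,144 computed steps of every class in which one molecule becomes two (up to 24 non-hydrogen atoms), around a median of -15.1 kcal/mol, four in five of the corrections lie from -17.1 kcal/mol to -13.3 kcal/mol; for a step whose class is not counted, that gives: electronic reaction energy less 15.1 kcal/mol, margin 2.0 kcal/mol. That margin comes from the steps counted, most of which lose a small molecule, and does not hold for every class: many steps that split a molecule take off about 18 kcal/mol. In this class by itself 106 steps are counted: a median correction of -15.1 kcal/mol, with four in five from -16.4 kcal/mol to -14.1 kcal/mol; this step lies inside that range. The class's rule gives a further step's reaction energy in free energy as its electronic reaction energy less 15.1 kcal/mol, give or take 1.3 kcal/mol, as far as that range reaches from the median; the two margins come from how far the corrections scatter; the error of the level itself is in neither. On this step the coarser rule gives -14.0 kcal/mol against -14.1 kcal/mol computed: 0.1 kcal/mol apart, inside the coarser rule's margin of 2.0 kcal/mol. With the class's median instead, 1.1 kcal/mol less 15.1 kcal/mol makes -14.0 kcal/mol, 0.1 kcal/mol away from the computed -14.1 kcal/mol, inside the class's margin of 1.3 kcal/mol; of the two rules neither lands nearer.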